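The amine end stays the same on both sides of this step: a tertiary nitrogen sits in a seven-membered ring, and that ring shares its edges with a chlorinated benzene ring and, through the benzene ring and one stereocentre, with a six-membered carbon ring. The remaining substituent on that nitrogen is a methylene that leads to the alkene, and everything of interest happens at the alkene end. Here is the step: `[CoH:1]<-1(<-[CH2:3]=[CH:6]1CN1CCc2c3c(CCC[C@@H]3C1)ccc2Cl)(<-[C-]#[O+])(<-[P:2](C)(C)C)<-[C-:4]#[O+]>>[Co:1]([C@H:6](CN1CCc2c(ccc3CCC[C@@H](c23)C1)Cl)[CH3:3])(<-[C-]#[O+])(<-[C-:4]#[O+])<-[P:2](C)(C)C`.

What happens here is an insertion of an alkene into a cobalt-hydrogen bond that gives the branched alkyl. Reading the metal first, in the starting complex Co1 holds trimethylphosphine and two carbon monoxide ligands. Besides those ligands, Co1 carries the hydride H1 and holds the alkene side-on through C3 and C6, where C3 is the terminal methylene and C6 is the carbon bearing the arm to the nitrogen. In the end drawing, C3 has become a methyl group and C6 is a new stereocentre carrying cobalt, that methyl and the arm. C3-H1 forms, and Co1-H1 and Co1-C3 pass into an agostic contact. Behind both geometries and energies stands OrbMol v2, which is a neural network potential; OrbMol v2 aims to copy ωB97M-V/def2-TZVPD, and a small network trained at that level on similar steps corrected both geometries and energies.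

The drawing leaves several things open. What spin does the complex carry? The complex was computed as a singlet at all three points. Where does the phosphine stand relative to the hydride? On Co1, P2 starts beside H1, and at the end it still stands beside H1. How does the alkene sit against the metal and its hydride on the way up? The alkene starts turned across the bond from Co1 to H1 and has not fully lined up at the transition state. What becomes of H1 and C3 once the alkyl has formed? The drawing omits it, but at the end H1 and C3 are still held by Co1, an agostic contact. Were other arrangements around cobalt tried? Forms with the ligands rearranged were not computed. And what about the rest of the molecule, the aryl chloride for one? No other reactive group of the molecule was examined.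

Now the shape, beginning with the bond that forms. C3-H1 is 1.66 Å at the top of the barrier and 1.17 Å in the final form. Co1-H1 passes from 1.47 Å in the starting form to 1.49 Å at the top of the barrier and to 1.75 Å in the final form. Co1-C3 comes to 2.07 Å at the top of the barrier, against 2.04 Å in the starting form and 2.19 Å in the final form. The alkene carbons come next: in the starting form C6-C3 is 1.40 Å, at the top of the barrier 1.41 Å, in the final form 1.50 Å, and at the top of the barrier Co1-C6 is 2.04 Å, in the final form 1.94 Å. Two angles describe the hydrogen in transit: the angle C6-Co1-H1 is 86° at the top of the barrier, and the angle Co1-H1-C3 measures 82° at the top of the barrier. One carbonyl ligand follows along as well: Co1-C4 is 1.80 Å in the starting form, 1.76 Å at the top of the barrier and 1.75 Å in the final form.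

Gas-phase electronic energy is meant, measured from the first minimum. The step passes through a saddle point 11.3 kcal/mol above the start. A single starting conformer underlies the barrier. Counted from the start, the final form is 1.3 kcal/mol higher. The alkyl complex faces a return barrier of 10.0 kcal/mol. One note for reading these figures: zero-point energy is left out of the electronic energies, and a hydrogen moves in this step.

Which carbon ends on cobalt was set by the drawing and not found by the calculation.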